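Question: what does exchanging the trifluoromethyl group of `COC(=O)[C:1]1=[C:10](C(F)(F)F)[N:2](C)[C:4](=[O:8])[C:5]1=O` for the 4-chlorophenyl group of `COC(=O)[C:1]1=[C:10](c2ccc(Cl)cc2)[N:2](C)[C:4](=[O:8])[C:5]1=[O:3]` do to the barrier of the step `COC(=O)[C:1]1=[C:10](C(F)(F)F)[N:2](C)[C:4](=[O:8])[C:5]1=O>>COC(=O)[C:1](/[C:10](C(F)(F)F)=[N:2]/C)=[C:5]=O.[C-:4]#[O+:8]`?

Both molecules hold a five-membered ring of C1, C10, N2, C4 and C5. C1 bears the ester group, N2 bears a methyl group, and C4 and C5 each bear a carbonyl oxygen. C10 bears the group that varies, and it is double-bonded to C1 and single-bonded to N2. The drawn step breaks N2-C4 and C4-C5, and C4 leaves with O8 as carbon monoxide. In the same step N2-C10 rises to a double bond, C5-C1 rises to a double bond, C4-O8 rises to a triple bond and C1-C10 drops to a single bond, leaving an imine at C10 and a ketene at C5. The varied group thus stands on an atom that keeps both its ring bonds, next to N2, one end of a breaking bond.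

The forecaster reasoned that the lone pair on N2 would push the N2-C4 bond apart. It reasoned that the 4-chlorophenyl group would conjugate with the forming imine and leave N2 a good donor. The forecaster thought that the trifluoromethyl group would draw electron density away from C10 and N2, and that it would offer the imine no conjugation. The forecaster expected the 4-chlorophenyl member to have the lower barrier, and it guessed how wide the gap would be.

What follows is electronic energy at ωB97M-V/def2-TZVP on geometries from B3LYP-D3(BJ)/def2-SVP in the gas phase wherever nothing else is named, with each barrier counted from the reactant at its lowest located minimum. The blind forecast that the 4-chlorophenyl member would have the lower barrier does not hold: the barrier in electronic energy above the reactant at its lowest located minimum at ωB97M-V/def2-TZVP//B3LYP-D3(BJ)/def2-SVP in the gas phase for the trifluoromethyl member, 41.1 kcal/mol, is lower than that for the 4-chlorophenyl member, 42.6 kcal/mol. Turning to the width of the split, the blind forecast of 3.0 kcal/mol for the gap by which the 4-chlorophenyl member would lie below the other, both barriers taken in electronic energy above the reactant at its lowest located minimum at ωB97M-V/def2-TZVP//B3LYP-D3(BJ)/def2-SVP in the gas phase, came out 4.5 kcal/mol too large. In the calculation, the barrier in electronic energy above the reactant at its lowest located minimum at ωB97M-V/def2-TZVP//B3LYP-D3(BJ)/def2-SVP in the gas phase of the 4-chlorophenyl member lies 1.5 kcal/mol above that of the trifluoromethyl member.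

For the transition states, bond orders are Wiberg bond orders in the IAO basis, at B3LYP-D3(BJ)/def2-SVP. The breaking bond beside the varied group is N2-C4. The two members are about the same in the N2-C4 distance and the mean share of their change in bond order that the two breaking bonds have made, all at the transition state. The remaining breaking bond is C4-C5, and here C4-C5 at the transition state of the trifluoromethyl member, 2.16 Å, is shorter than that bond at the transition state of the 4-chlorophenyl member, 2.27 Å. On how evenly the two breaking bonds change, the synchronicity at the transition state of the 4-chlorophenyl member, 1.00, is larger than that at the transition state of the trifluoromethyl member, 0.93. As for the place of the saddle point on the path, the transition state is late in both members. The step ends with the products apart, and the reaction energy in electronic energy between the separate, relaxed molecules of the two sides at ωB97M-V/def2-TZVP//B3LYP-D3(BJ)/def2-SVP in the gas phase for the trifluoromethyl member, 24.4 kcal/mol, is lower than that for the 4-chlorophenyl member, 28.9 kcal/mol. For a second pair of barriers, the barrier in electronic energy above the reactant at its lowest located minimum at B3LYP-D3(BJ)/def2-SVP in the gas phase for the trifluoromethyl member, 43.3 kcal/mol, is lower than that for the 4-chlorophenyl member, 45.8 kcal/mol.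

Which distance at the transition state goes with the barrier in this pair?

In this pair the lower barrier in electronic energy above the reactant at its lowest located minimum at ωB97M-V/def2-TZVP//B3LYP-D3(BJ)/def2-SVP in the gas phase goes with the shorter C4-C5 distance at the transition state.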